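In `CO/[C:2](C)=[N:3]\[CH:7](C)[CH2:9][NH2:8]>>CO[CH:2](C)/[N:3]=[CH:7]/C.[NH:8]=[CH2:9]` one bond has to form, C2-H8, and two have to break, N8-H8 and C7-C9. The drawn structures show three changes of bond order in the same step: C9-N8 rises to a double bond, C7-N3 rises to a double bond, and C2-N3 drops to a single bond. C2 carries the methoxy group and a methyl group, C7 carries a methyl group and C9, and the amino nitrogen N8 stands on C9. H8 travels from N8 to C2, and the one reactant splits into two molecules, `C/C=N/C(C)OC` and `C=N`. At the saddle point the reacting atoms form a ring of six atoms.

The saddle point and the minima on both sides of it were optimised at B3LYP-D3(BJ)/def2-SVP in the gas phase, and every other level here is a single point on those structures. How high is the barrier at that level? What reaction energy belongs to the step? How far do these numbers differ at the other levels? Unless something else is named, an energy here is an electronic energy at B3LYP-D3(BJ)/def2-SVP in the gas phase, and a barrier is counted from the minimum at the reactant end of the path. For the step from `CO/C(C)=N\C(C)CN` the calculation gives a 53.3 kcal/mol barrier in electronic energy above the minimum at the reactant end of the path at B3LYP-D3(BJ)/def2-SVP in the gas phase. The step also carries a reaction energy of 26.7 kcal/mol in electronic energy between the minima at the two ends of the path at B3LYP-D3(BJ)/def2-SVP in the gas phase.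

The next level keeps the basis set and takes away the dispersion term. Single points on the same structures yield a 54.6 kcal/mol barrier in electronic energy above the minimum at the reactant end of the path at B3LYP/def2-SVP//B3LYP-D3(BJ)/def2-SVP in the gas phase. They also yield a reaction energy of 25.8 kcal/mol in electronic energy between the minima at the two ends of the path at B3LYP/def2-SVP//B3LYP-D3(BJ)/def2-SVP in the gas phase. What does the dispersion term itself do to the barrier? At B3LYP-D3(BJ)/def2-SVP, in electronic energy, the D3(BJ) dispersion term lowers the barrier, counted from the minimum at the reactant end of the path, by 1.3 kcal/mol.

The remaining level replaces both the functional and the basis set. Here the barrier comes out as a 59.9 kcal/mol barrier in electronic energy above the minimum at the reactant end of the path at M06-2X/def2-TZVP//B3LYP-D3(BJ)/def2-SVP in the gas phase. The step now carries a reaction energy of 27.3 kcal/mol in electronic energy between the minima at the two ends of the path at M06-2X/def2-TZVP//B3LYP-D3(BJ)/def2-SVP in the gas phase. In electronic energy in the gas phase, the change from B3LYP-D3(BJ)/def2-SVP to M06-2X/def2-TZVP//B3LYP-D3(BJ)/def2-SVP raises the barrier, counted from the minimum at the reactant end of the path, by 6.5 kcal/mol.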